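`COC(=O)[C:3]1=[C:6](C(=O)N(C)C)[C@@H:2]2O[C@H:8]1[CH:9]=[CH:7]2`

The bonds that have to break are C2-C6 and C8-C3, and no new bond forms between atoms that were apart: `COC(=O)[C:3]1=[C:6](C(=O)N(C)C)[C@@H:2]2O[C@H:8]1[CH:9]=[CH:7]2>>COC(=O)[C:3]#[C:6]C(=O)N(C)C.o1[cH:2][cH:7][cH:9][cH:8]1`. As drawn, from left to right, this step is a retro-Diels-Alder loss of an alkyne from a 7-oxanorbornadiene to a furan. One molecule goes in and two come out. The reactant is a bridged bicycle built on two carbons, C2 and C8, each of which carries one hydrogen. Three bridges join these two carbons. One bridge is a single oxygen atom. A second is the pair C3 and C6, joined by a double bond, with C3 bonded to C8 and C6 bonded to C2. The third is the pair C7 and C9, also joined by a double bond, with C7 bonded to C2 and C9 bonded to C8. The drawn skeleton holds a six-membered ring of carbon atoms and two five-membered rings that share the oxygen. C3 carries the methyl ester group and C6 the dimethylamide group, each attached through its carbonyl carbon. Neither C3 nor C6 has a hydrogen, whereas C7 and C9 each carry one hydrogen and no other group. With C2-C6 and C8-C3 gone, the pair C3 and C6 leaves as a molecule of its own, and C3-C6 rises to a triple bond between the carbons bearing the ester and the amide. In the other fragment, C2-C7 and C9-C8 each rise to a double bond, and C7-C9 drops to a single bond. The oxygen stays bonded to C2 and C8. The furan carries one hydrogen on each of its four carbons. Both barriers are electronic energies in the gas phase, counted from the reactant at its lowest located minimum, on geometries from B3LYP-D3(BJ)/def2-SVP. From B3LYP/def2-SVP to B3LYP-D3(BJ)/def2-SVP this step's barrier goes from 33.2 kcal/mol to 34.1 kcal/mol: by +0.9 kcal/mol. In its class, 153 steps computed alike, the same change comes to -0.1 kcal/mol in the median and to between -0.5 kcal/mol and +0.7 kcal/mol in eight of ten: this step lies over the upper end of that span. Between B3LYP/def2-SVP and B3LYP-D3(BJ)/def2-SVP the class's median move is small, -0.1 kcal/mol: on a next step of this class computed alike it is the allowance that counts: 0.8 kcal/mol around the barrier at B3LYP/def2-SVP with the median added, as in eight of ten or more of these steps. Held against this step: the sum, 33.1 kcal/mol, lies 1.0 kcal/mol from the barrier at B3LYP-D3(BJ)/def2-SVP, 34.1 kcal/mol: outside the allowance.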